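Before any energy, what do the drawings themselves settle? The diene is `C/[CH:8]=[CH:7]/[CH:1]=[CH:3]/CO`: a chain of four carbons, C8, C7, C1 and C3, with double bonds at C8-C7 and C1-C3. A methyl group sits on the end carbon C8, and a hydroxymethyl group sits on the other end carbon, C3. C7 and C1 carry hydrogen atoms and no substituent. The partner is `C[C:2]#[C:4]C#N`, an alkyne with two reacting carbons: C2 carries a methyl group and C4 carries the cyano group. Every atom that will take a new bond therefore bears one substituent.

What do the drawings leave open? The orientation. Each end of the diene can meet either alkyne carbon, and that makes a fork. Path 1 is `C/[CH:8]=[CH:7]/[CH:1]=[CH:3]/CO.C[C:2]#[C:4]C#N>>C[C@H:8]1[CH:7]=[CH:1][C@@H:3](CO)[C:4](C#N)=[C:2]1C`. Here C8-C2 and C3-C4 are the new bonds. Path 2 is `C/[CH:8]=[CH:7]/[CH:1]=[CH:3]/CO.C[C:2]#[C:4]C#N>>C[C@H:8]1[CH:7]=[CH:1][C@@H:3](CO)[C:2](C)=[C:4]1C#N`. Here C8-C4 and C3-C2 are the new bonds. Two bonds form on each path, and on each the reacting atoms form a ring of six atoms at the transition state. On both paths C7-C1 gains double-bond character, while C8-C7 and C1-C3 drop to a single bond and C2-C4 drops from a triple to a double bond. The two products are isomers: the ring carbon next to the one with the cyano group carries the hydroxymethyl group on path 1 and the methyl group on path 2.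

Can structures alone say which orientation meets the lower barrier? The forecaster reasoned that the cyano group would polarise the alkyne and that C2 would carry the larger coefficient in the accepting orbital. The forecaster judged that the methyl group on C8 would be a somewhat better donor than the hydroxymethyl group on C3; its oxygen should pull inductively. It reasoned that a donor at one end should push the largest donating coefficient to the far end at C3. The forecaster reasoned that path 2 would pair the two large coefficients at C3 and C2, and that path 1 would be the mismatched pairing. The forecaster thought that two alkyl-type ends would differ only weakly. The forecaster expected that path 2 would have the lower barrier, and that the gap would be small but real.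

Unless the sentence names something else, read every energy as electronic energy at ωB97M-V/def2-TZVP on geometries from B3LYP-D3(BJ)/def2-SVP in the gas phase and every barrier as measured from the separated molecules. As for the two barriers, the blind forecast that path 2 would have the lower barrier does not hold: the barrier in electronic energy above the separated molecules at ωB97M-V/def2-TZVP//B3LYP-D3(BJ)/def2-SVP in the gas phase on path 1, 21.5 kcal/mol, is lower than that on path 2, 23.1 kcal/mol. The blind forecast of 1.2 kcal/mol for the gap by which path 2 would lie below the other, both barriers taken in electronic energy above the separated molecules at ωB97M-V/def2-TZVP//B3LYP-D3(BJ)/def2-SVP in the gas phase, came out 2.8 kcal/mol too large.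

What do the two saddle points look like? By bond order is meant the Wiberg bond order in the IAO basis, by charge the IAO charge, at B3LYP-D3(BJ)/def2-SVP. What has to be known next is how far apart the atoms of each new bond stand. Take path 1. C8-C2 at the transition state of path 1, 2.21 Å, is shorter than C3-C4, 2.45 Å. Take path 2. C3-C2 at the transition state of path 2, 2.13 Å, is shorter than C8-C4, 2.51 Å, and C3-C2 is further along than C8-C4 at the transition state of path 2. How far has each saddle point come from the reactants? The transition state is early in both paths.

With the geometries in view, what separates the two paths in energy? The barrier in electronic energy above the separated molecules at ωB97M-V/def2-TZVP//B3LYP-D3(BJ)/def2-SVP in the gas phase of path 2 lies 1.6 kcal/mol above that of path 1. Path 1 is favoured over path 2, of the paths computed.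

Where, then, do the two saddle points differ? Start at the diene ends. The charge on C8 at the transition state of path 2, -0.07 e, is more positive than that at the transition state of path 1, -0.10 e, and the charge on C3 at the transition state of path 1, -0.09 e, is more positive than that at the transition state of path 2, -0.12 e. What of the alkyne carbons? Path 1 has C2 with a charge of 0.03 e at the transition state of path 1 and C4 with a charge of -0.13 e. Path 2 has C2 with a charge of 0.03 e at the transition state of path 2 and C4 with a charge of -0.13 e.

How do the two products compare? The reaction energy in electronic energy between the separate, relaxed molecules of the two sides at ωB97M-V/def2-TZVP//B3LYP-D3(BJ)/def2-SVP in the gas phase on path 1, -61.7 kcal/mol, is higher than that on path 2, -62.9 kcal/mol. One more check is open: what do the barriers come to with the method that supplied the geometries? The barrier in electronic energy above the separated molecules at B3LYP-D3(BJ)/def2-SVP in the gas phase on path 1, 15.2 kcal/mol, and that on path 2, 16.1 kcal/mol, are about the same.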